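Notes to self on the fragmentation of `CC(O)C(C)(C)C=O`, labelled `C[C:7](C)([CH:1]=O)[CH:6](O)[CH3:3]`. Start with what sits where. C7 is the quaternary carbon: it carries two methyl groups, the aldehyde carbon C1 and the carbinol carbon C6. C6 carries the hydroxyl group, one hydrogen and the methyl carbon C3. C1 is a formyl carbon with its oxygen and one hydrogen. The products are the enol `CC(C)=CO` and the aldehyde `CC=O`.

Reading the labelled reaction `C[C:7](C)([CH:1]=O)[CH:6](O)[CH3:3]>>C[C:7](C)=[CH:6]O.O=[CH:1][CH3:3]`, no hydrogen changes its place. The bond C3-C1 forms. The bond C7-C1 breaks. The bond C6-C3 breaks. The bond C7-C6 rises to a double bond. The hydroxyl group stays on C6, and that is how the enol comes about. C1 ends up with the methyl carbon C3 in place of C7. At the transition state the reacting atoms C1, C7, C6 and C3 form a ring of four atoms.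

What would one expect from the structures alone? The forecaster reasoned that a saturated carbon migrating across a four-center array has no good orbital pathway. It reasoned that the methyl would have to be partly bonded to both of its partners at once. The forecaster thought that the two methyl groups on C7 and the hydroxyl on C6 would help only slightly, so the barrier should be very high. The forecaster judged the trade of bonds to be roughly balanced, so the transition state should be central. The forecaster expected the cleavage at the quaternary carbon to come ahead of the methyl transfer, so that the path would run in two stages through its one transition state. Within the methyl transfer the forecaster expected the forming bond and the breaking bond of C3 to change together.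

Now along the path. Conventions, so I do not have to look them up again: energies are given in electronic energy at B3LYP-D3(BJ)/def2-SVP in the gas phase, unless something else is named, and a barrier is counted from the minimum at the reactant end of the path. Also, by bond order is meant the Wiberg bond order in the IAO basis, by charge the IAO charge.

The thing to watch on the way up is the methyl carbon C3 and its two partners, with C7-C1 beside them for reference: at 24% of the stretch of the path in which the bonds change the electronic energy at B3LYP-D3(BJ)/def2-SVP in the gas phase is 61.2 kcal/mol above the minimum at the reactant end of the path, with C3-C1 at 2.20 Å (bond order 0.17), C7-C1 at 1.55 Å (0.89), C6-C3 at 2.09 Å (0.69).

How high is the top? The saddle point stands at a barrier of 77.7 kcal/mol in electronic energy above the minimum at the reactant end of the path at B3LYP-D3(BJ)/def2-SVP in the gas phase. A single point on the same geometry gives a barrier of 80.8 kcal/mol in electronic energy above the minimum at the reactant end of the path at ωB97M-V/def2-TZVP//B3LYP-D3(BJ)/def2-SVP in the gas phase. On the height: the blind forecast of 68.0 kcal/mol for the barrier in electronic energy above the minimum at the reactant end of the path at B3LYP-D3(BJ)/def2-SVP in the gas phase lies 9.7 kcal/mol under the calculated value.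

Where on the path does the top lie? The transition state comes at 48% of the stretch of the path in which the bonds change. The blind forecast that the transition state would be central holds: judged by how far the bond changes have come, the transition state is central.

Past the top, the bond to look at is the one between the quaternary carbon and the formyl carbon, again next to the two bonds of C3: at 76% of the stretch of the path in which the bonds change the electronic energy at B3LYP-D3(BJ)/def2-SVP in the gas phase is 54.6 kcal/mol above the minimum at the reactant end of the path, with C3-C1 at 1.59 Å (bond order 0.94), C7-C1 at 1.93 Å (0.35), C6-C3 at 2.50 Å (0.02).

What is the sequence of the bonds? For the cleavage at the quaternary carbon against the new bond, along the path C7-C1 lags behind C3-C1. Against the other breaking bond, along the path C7-C1 lags behind C6-C3. The blind forecast that the cleavage at the quaternary carbon would come ahead of the methyl transfer does not hold. As for the overall shape of the path, the blind forecast that the path would run in two stages does not hold: the path runs in one stage. For the two bonds of the migrating methyl, the forecast that the two bonds would change together along the path has the numbers leaning against it: the bond orders put the breaking of C6-C3 ahead of the forming of C3-C1, though not by enough on every measure for a firm call.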